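A: In `COC(OC)[C@@H:5]([C:3](C)=[O:7])[SiH:1](C)C>>COC(OC)/[CH:5]=[C:3](\C)[O:7][SiH:1](C)C`, Si1-O7 has to form and Si1-C5 has to break.

B: What else changes in the drawing?

A: C5-C3 rises to a double bond and C3-O7 drops to a single bond. The silicon atom keeps its two methyl groups and its hydrogen, C3 keeps its methyl group, and C5 keeps the carbon with the two methoxy groups.

A: The step drawn here, read from left to right, is a 1,3-shift of a silyl group from carbon to oxygen.

B: Then the open questions. How high is the saddle point between these two structures? And how much of that height depends on which kind of energy we quote?

A: For a common footing, the level is ωB97M-V/def2-TZVP//B3LYP-D3(BJ)/def2-SVP in the gas phase and the energies are given in electronic energy, unless something else is named; a barrier is counted from the reactant at its lowest located minimum. Counted that way, the step faces a barrier in electronic energy above the reactant at its lowest located minimum at ωB97M-V/def2-TZVP//B3LYP-D3(BJ)/def2-SVP in the gas phase that comes to 30.3 kcal/mol.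

B: Where does the zero-point energy put the saddle point?

A: With that term included, the step has a barrier in electronic energy with zero-point energy above the reactant at its lowest located minimum at ωB97M-V/def2-TZVP//B3LYP-D3(BJ)/def2-SVP in the gas phase that comes to 29.4 kcal/mol.

B: And the enthalpy?

A: Here the step shows a barrier in enthalpy above the reactant at its lowest located minimum at ωB97M-V/def2-TZVP//B3LYP-D3(BJ)/def2-SVP in the gas phase that comes to 29.0 kcal/mol.

B: Free energy next, with every vibration treated as harmonic. Where is the saddle point then?

A: That treatment yields a barrier in free energy (harmonic, 1 atm) above the reactant at its lowest located minimum at ωB97M-V/def2-TZVP//B3LYP-D3(BJ)/def2-SVP in the gas phase that comes to 29.8 kcal/mol.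

B: What happens with the low modes?

A: In the treatment after Grimme, each vibration's entropy lies between that of a harmonic oscillator and that of a free rotor, the softer vibrations coming closer to the rotor, while zero-point energy and enthalpy stay harmonic. Applied to this step, it brings a barrier in free energy (low modes after Grimme, 1 atm) above the reactant at its lowest located minimum at ωB97M-V/def2-TZVP//B3LYP-D3(BJ)/def2-SVP in the gas phase that comes to 29.8 kcal/mol.

B: That leaves the standard state. What does the change to the molar reference do?

A: With harmonic vibrations, the step carries a barrier in free energy (harmonic, 1 M) above the reactant at its lowest located minimum at ωB97M-V/def2-TZVP//B3LYP-D3(BJ)/def2-SVP in the gas phase that comes to 29.8 kcal/mol. The Grimme treatment then gives a barrier in free energy (low modes after Grimme, 1 M) above the reactant at its lowest located minimum at ωB97M-V/def2-TZVP//B3LYP-D3(BJ)/def2-SVP in the gas phase that comes to 29.8 kcal/mol.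

B: Where does the step lead once the saddle point is passed?

A: The calculation gives a reaction energy in electronic energy between the minima at the two ends of the path at B3LYP-D3(BJ)/def2-SVP in the gas phase that comes to -6.8 kcal/mol. The step shows a reaction energy in electronic energy between the minima at the two ends of the path at ωB97M-V/def2-TZVP//B3LYP-D3(BJ)/def2-SVP in the gas phase that comes to -7.9 kcal/mol.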